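Student: Can you walk me through this step, from the structures to the energies?

Tutor: Gladly, and we begin with the drawing alone. Here is the reaction as drawn: `COC(OC)[N+:4]([B-:3](F)(F)[CH2:5][CH:7]=[CH2:6])=[CH2:9]>>COC(OC)[N:4]([B:3](F)F)[CH2:9][CH2:6][CH:7]=[CH2:5]`. On the left, B3 carries two fluorine atoms, and it is also bonded to N4 and to C5. C5 is the methylene end of an allyl group: it is joined to C7, and C7 is joined by a double bond to the terminal carbon C6. N4 bears the positive formal charge and B3 the negative one. Besides B3, N4 holds a carbon with two methoxy groups on it, and it has a double bond to the methylene carbon C9. Trace the chain of atoms now: B3, C5, C7, C6, then across to C9, N4 and back to B3. On the right, C9 is bonded to C6, C5 is a terminal methylene carbon in a new double bond to C7, and B3 keeps its two fluorine atoms and N4, with no formal charges left.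

The step drawn here, read from left to right, is a transfer of the allyl group from boron to the imine carbon within the adduct of an allylborane with an imine, over a ring of six, giving an aminoborane.

Read bond by bond, C6-C9 forms and C5-B3 breaks. In the same step, C7-C5 rises to a double bond, C6-C7 drops to a single bond, and N4-C9 drops to a single bond.

Two conventions come along on our walk. The level is B3LYP-D3(BJ)/def2-SVP in the gas phase, the energies are given in electronic energy and a barrier is counted from the minimum at the reactant end of the path, unless something else is named. Also, the bond orders are of Wiberg's kind, in the IAO basis and the charges are IAO charges.

Keep your eye on C6-C9 and on C5-B3 as we go. 2% into the stretch of the path in which the bonds change, the electronic energy at B3LYP-D3(BJ)/def2-SVP in the gas phase stands at 2.8 kcal/mol above the minimum at the reactant end of the path; C6-C9 is 2.89 Å long (bond order 0.06), C5-B3 is 1.66 Å long (0.83).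

Where does the transition state lie? The transition state is reached at 48% of the stretch of the path in which the bonds change.

How high does it stand? The calculation gives a barrier of 8.4 kcal/mol in electronic energy above the minimum at the reactant end of the path at B3LYP-D3(BJ)/def2-SVP in the gas phase. Beside that stands a barrier of 12.8 kcal/mol in electronic energy above the minimum at the reactant end of the path at ωB97M-V/def2-TZVP//B3LYP-D3(BJ)/def2-SVP in the gas phase.

Taken as a pair, how far have C6-C9 and C5-B3 come at that transition state? Early or late is judged here by the bond orders: on average the two forming and breaking bonds have come 36% of their way at the transition state (early under 40%, late over 60%), which makes it early; the place on the way, in per cent of the stretch, is a second measure.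

At this saddle point the ring of B3, N4, C9, C6, C7 and C5 has the shape of a boat. Along the path the bonds change in one stage.

Now look once more at C6-C9 and C5-B3, on the other side of the saddle point. 97% into the stretch of the path in which the bonds change, the electronic energy at B3LYP-D3(BJ)/def2-SVP in the gas phase stands at 19.2 kcal/mol below the minimum at the reactant end of the path; C6-C9 is 1.58 Å long (bond order 0.95), C5-B3 is 2.51 Å long (0.07).

At 97% of that stretch the path is not yet at its end: the energy there lies 9.0 kcal/mol above the minimum at the product end of the path. For the whole step the calculation finds a -28.2 kcal/mol reaction energy in electronic energy between the minima at the two ends of the path at B3LYP-D3(BJ)/def2-SVP in the gas phase.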